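`C[C:4](=O)[CH:2](O)N[C:9](N)=[O:6]`

Two bonds have to be made, C2-C9 and C4-O6, and one bond has to be given up, C2-C4. The starting molecule `C[C:4](=O)[CH:2](O)N[C:9](N)=[O:6]` carries an acetyl group whose carbonyl carbon is C4. C4 is bonded to C2, a carbon that also bears a hydroxyl group and a nitrogen. That nitrogen is in turn bonded to C9, the carbonyl carbon of a urea unit whose oxygen is O6 and whose other substituent is an amino group. In the product `C[C:4](=O)[O:6][C:9]1(N)N[CH:2]1O` the acetyl group has left C2 and is held by O6, so it has become part of an acetate ester. C2 is now joined to C9, and a ring of three atoms has closed from C2, C9 and the nitrogen between them. C9-O6, drawn as a double bond in the starting molecule, drops to a single bond. At the saddle point the reacting atoms C2, C4, O6 and C9 form a ring of four atoms.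

The saddle point and the minima on both sides of it were optimised at B3LYP-D3(BJ)/def2-SVP in the gas phase, and each further level is a single point on those geometries. How high is the climb when the acetyl group passes from carbon to oxygen in the same step in which the small ring closes? What does the product end of the path cost against the reactant end? How do both numbers read at the other levels? As a convention, energies are given in electronic energy at B3LYP-D3(BJ)/def2-SVP in the gas phase, unless something else is named, and a barrier is counted from the minimum at the reactant end of the path. For the step at the geometry's own level, the calculation finds a barrier in electronic energy above the minimum at the reactant end of the path at B3LYP-D3(BJ)/def2-SVP in the gas phase that comes to 82.2 kcal/mol. The two ends of the path are separated by a 38.8 kcal/mol reaction energy in electronic energy between the minima at the two ends of the path at B3LYP-D3(BJ)/def2-SVP in the gas phase. The next level in turn yields a barrier in electronic energy above the minimum at the reactant end of the path at M06-2X/def2-TZVP//B3LYP-D3(BJ)/def2-SVP in the gas phase that comes to 79.8 kcal/mol. In electronic energy in the gas phase, the change from B3LYP-D3(BJ)/def2-SVP to M06-2X/def2-TZVP//B3LYP-D3(BJ)/def2-SVP lowers the barrier, counted from the minimum at the reactant end of the path, by 2.3 kcal/mol. Its single points on the two minima give a 33.2 kcal/mol reaction energy in electronic energy between the minima at the two ends of the path at M06-2X/def2-TZVP//B3LYP-D3(BJ)/def2-SVP in the gas phase. The third level assigns the same step a barrier in electronic energy above the minimum at the reactant end of the path at ωB97M-V/def2-TZVP//B3LYP-D3(BJ)/def2-SVP in the gas phase that comes to 80.5 kcal/mol. Between the ends of the path it has a 35.3 kcal/mol reaction energy in electronic energy between the minima at the two ends of the path at ωB97M-V/def2-TZVP//B3LYP-D3(BJ)/def2-SVP in the gas phase. In electronic energy in the gas phase, the change from B3LYP-D3(BJ)/def2-SVP to ωB97M-V/def2-TZVP//B3LYP-D3(BJ)/def2-SVP lowers the barrier, counted from the minimum at the reactant end of the path, by 1.6 kcal/mol.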